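`C[C:7]1=[C:9](F)[CH2:3][N:2]=[N:8][CH2:6]1>>C[C:7]([C:9](F)=[CH2:3])=[CH2:6].[N:2]#[N:8]`

`C[C:7]1=[C:9](c2ccc(Br)cc2)[CH2:3][N:2]=[N:8][CH2:6]1>>C[C:7]([C:9](c1ccc(Br)cc1)=[CH2:3])=[CH2:6].[N:2]#[N:8]`

Each of the two reactions drawn here, read from left to right, is a retro-Diels-Alder loss of dinitrogen from a 3,6-dihydropyridazine to a diene.

Both reactions start from the same six-membered ring, which runs through C3, N2, N8, C6, C7 and C9. N2 and N8 are joined by a double bond, C3 and C6 are methylene carbons, C7 and C9 are joined by a double bond, and C7 carries a methyl group. In each reaction two bonds break, C3-N2 and C6-N8, and no bond forms between atoms that were unbonded. C3-C9 rises to a double bond, C7-C6 rises to a double bond, and C9-C7 drops to a single bond. N2-N8 is double in the ring and triple in the product. The one group that is changed stands on C9. In the fluoro member it is a fluorine atom; in the 4-bromophenyl member it is a benzene ring bonded to C9 through one carbon, with bromine on the ring carbon opposite. C9 belongs to neither breaking bond, and it is directly bonded to C3, an atom of C3-N2. The products of each member are dinitrogen, from N2 and N8, and an open-chain diene running C3, C9, C7, C6, with the methyl group still on C7 and the changed group still on C9.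

The numbers compared are electronic energies in the gas phase; for either member a barrier is the height above the reactant at its lowest located minimum; two barriers that lie 1.0 kcal/mol or less apart count as too close to call; one set of geometries, from B3LYP-D3(BJ)/def2-SVP, serves both levels.

At B3LYP/def2-SVP one finds a barrier of 10.9 kcal/mol for the fluoro member and of 12.1 kcal/mol for the 4-bromophenyl member, a gap of 1.2 kcal/mol with the fluoro member as the lower.

The fluoro member's barrier stands at 10.7 kcal/mol and the 4-bromophenyl member's at 11.7 kcal/mol at B3LYP-D3(BJ)/def2-SVP; the gap, 1.0 kcal/mol, is too close to call.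

From B3LYP/def2-SVP to B3LYP-D3(BJ)/def2-SVP the fluoro member's barrier moves by -0.2 kcal/mol and the 4-bromophenyl member's by -0.4 kcal/mol; with its sign, as the 4-bromophenyl member's barrier less the fluoro member's, the gap reads +1.2 kcal/mol and then +1.0 kcal/mol: a move of 0.2 kcal/mol.

Across 315 counted pairs of 253 reactions in this class, a single barrier moves by a median of 0.4 kcal/mol, the gap of a pair by a median of 0.3 kcal/mol, signs left aside; eight of ten gaps stay within 0.8 kcal/mol; among the 159 pairs with a called gap at B3LYP/def2-SVP the order is the same at B3LYP-D3(BJ)/def2-SVP for 128, the other way round for 1 and too close to call for 30; the count takes in this pair too.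

With a further pair of the class in view, take the gap at B3LYP/def2-SVP as the estimate of the gap at B3LYP-D3(BJ)/def2-SVP, usually to within 0.8 kcal/mol; the barriers themselves move somewhat further: 0.4 kcal/mol in the median against 0.3 kcal/mol, less than twice as far; what is counted is what the change of level does to a pair's gap, not the error of either level.

For this pair the gap's move is 0.2 kcal/mol: within the 0.8 kcal/mol that covers eight cases of ten; the order of the two is called at B3LYP/def2-SVP and too close to call at B3LYP-D3(BJ)/def2-SVP.

How often such an estimate holds was counted on some computed cases of the class; for further cases it may hold less often.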